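The question is what the barrier of the step `C[C:2](C)=[CH:5]N.N=[C:3]=[O:8]>>[H]/N=[C:3]1\[O:8][CH:5](N)[C:2]1(C)C` comes to in two kinds of calculation on one set of geometries, and what is to be allowed for on a next step of its class. C2-C3 and C5-O8 have to be made, while C2-C5 drops to a single bond and C3-O8 drops to a single bond. The class of this step gathers steps that start from two molecules, drawn from a public data set and recomputed alike, in each of which, as here, a carbon-carbon bond forms, a carbon-oxygen bond forms, a carbon-carbon double bond becomes a single bond and a carbon-oxygen double bond becomes a single bond. In the steps of one class the same bonds change and the same ones share an atom; the members have at most 10 non-hydrogen atoms. One molecule is an enamine: C2 carries two methyl groups and a double bond to C5, and C5 carries one hydrogen and an amino group. The other molecule is isocyanic acid, in which C3 stands between O8, joined by a double bond, and a nitrogen, also joined by a double bond, that carries one hydrogen. At the saddle point the reacting atoms C2, C3, C5 and O8 form a ring of four atoms. The product holds a new four-membered ring containing one oxygen, in which C2 bears two methyl groups, C5 bears a hydrogen and the amino group, and C3 bears, outside the ring, a doubly bonded nitrogen with its hydrogen. Barriers from the separated molecules, in electronic energy, in the gas phase, on geometries optimised at B3LYP-D3(BJ)/def2-SVP. -1.5 kcal/mol: by so much this step's barrier moves from M06-2X/def2-TZVP, 24.8 kcal/mol, to ωB97M-V/def2-TZVP, 23.3 kcal/mol. Among the 193 steps of its class computed alike the median move is -1.5 kcal/mol; between -2.3 kcal/mol and -0.9 kcal/mol lie eight of ten: this step lies inside that span. The barrier at ωB97M-V/def2-TZVP of a next step computed alike is estimated by its barrier at M06-2X/def2-TZVP with the class's median added, give or take 0.8 kcal/mol: in the class itself that held for eight of ten or more of the steps. Left as it stands, this step's 24.8 kcal/mol at M06-2X/def2-TZVP lies 1.5 kcal/mol from its barrier at ωB97M-V/def2-TZVP; adding the median gives 23.3 kcal/mol and leaves 0.0 kcal/mol: within the allowance. This step is one of the 193 steps counted.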